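Here is the problem as it is set. We take the ring closure `C[C:8](=[CH2:7])/[C:2](C)=[N:3]/N>>C[C:8]1=[C:2](C)[N:3](N)[CH2:7]1`, treated at B3LYP/def2-SVP on geometries from B3LYP-D3(BJ)/def2-SVP, in the gas phase. Asked for is the barrier as electronic energy, counted from the minimum at the reactant end of the path. How long is the forming bond at the transition state?

We start from the drawing. The reactant `[CH2:7]=[C:8](C)/[C:2](C)=[N:3]/N` is an open chain of four reacting atoms, and the product `C[C:8]1=[C:2](C)[N:3](N)[CH2:7]1` is a four-membered ring. C7-N3 forms. C8-C7 drops to a single bond, C2-C8 rises to a double bond, C2-N3 drops to a single bond.

What would one expect from the structures alone? The forecaster reasoned that closing the chain should cost its conjugation while a small ring is built, so the barrier should be large, like that of the all-carbon closure. The forecaster mistakenly thought that the amino group should make the nitrogen end nucleophilic (its π donation does that for the carbon end, C7), and expected it to trim the barrier somewhat. For the distance, the forecaster started from the typical carbon-carbon separation in such closures and expected the smaller nitrogen to pull it in slightly.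

Now we turn to what this level of theory gives. On the energy, the blind forecast of 40.0 kcal/mol for the barrier in electronic energy above the minimum at the reactant end of the path at B3LYP/def2-SVP//B3LYP-D3(BJ)/def2-SVP in the gas phase came out 0.7 kcal/mol too high, which counts as a hit. On the distance, the blind forecast of 2.05 Å for C7-N3 at the transition state came out 0.03 Å too long, which counts as a hit. At that point C7-N3 has come 56% of the way from its reactant to its product Wiberg bond order.

To sum up, the barrier is 39.3 kcal/mol in electronic energy, counted from the reactant, at B3LYP/def2-SVP in the gas phase. At the saddle point C7-N3 is 2.02 Å.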